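The hydrogen member, `N/[CH:9]=[CH:8]/[CH:3]=[O:1]`, and the methyl member, `C/[C:8]([CH:3]=[O:1])=[CH:9]\N`, are both drawn as open chains of three carbons: an amino group on C9, then C8, then the carbonyl carbon C3 bound to O1. Each chain closes to a four-membered ring of C9, O1, C3 and C8, giving `N[CH:9]1[CH:8]=[CH:3][O:1]1` and `C[C:8]1=[CH:3][O:1][CH:9]1N`. In this closure C9-O1 forms, C9-C8 drops to a single bond, C3-C8 rises to a double bond, and C3-O1 drops to a single bond. The group that varies stands on C8, hydrogen in one member and methyl in the other. C8 lies between C9 and C3: it is neither end of the new bond, yet both bonds that it shares with these neighbours change order.

The forecaster pictured the amino group pushing electron density through the chain onto the carbonyl oxygen. It reasoned that this polarization would leave negative character on C8. The forecaster assumed the methyl group to be weakly electron releasing. It argued that such a group would slightly disfavor the polarization and would raise the open form a little. The forecaster expected this cost to vanish largely at the transition state, where the conjugation would be twisted. A methyl group on the ring double bond of the product should be stabilizing, and the forecaster expected some of that stabilization at the saddle point. The forecaster concluded that the two barriers would be close and that the methyl member would have the lower one.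

Barriers are counted from the minimum at the reactant end of the path; unless something else is named they are given in electronic energy, in the gas phase, at ωB97M-V/def2-TZVP//B3LYP-D3(BJ)/def2-SVP. The blind forecast that the methyl member would have the lower barrier does not hold: the barrier in electronic energy above the minimum at the reactant end of the path at ωB97M-V/def2-TZVP//B3LYP-D3(BJ)/def2-SVP in the gas phase for the methyl member, 37.4 kcal/mol, is higher than that for the hydrogen member, 35.7 kcal/mol. On the size of the gap, the blind forecast of 1.5 kcal/mol for the gap by which the methyl member would lie below the other, both barriers taken in electronic energy above the minimum at the reactant end of the path at ωB97M-V/def2-TZVP//B3LYP-D3(BJ)/def2-SVP in the gas phase, came out 3.2 kcal/mol too large. Stated from one member to the other, the barrier in electronic energy above the minimum at the reactant end of the path at ωB97M-V/def2-TZVP//B3LYP-D3(BJ)/def2-SVP in the gas phase of the methyl member lies 1.7 kcal/mol above that of the hydrogen member.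

Now the saddle points, where the reacting atoms form a ring of four atoms. The bond to ask about is C9-O1, the one new bond of the step, whose carbon end is attached directly to the carbon bearing the varied group. Bond orders are Wiberg bond orders in the IAO basis and charges are IAO charges, at B3LYP-D3(BJ)/def2-SVP. The two members are about the same in the share of its change in bond order that C9-O1 has made, the charge on C9 and the charge on O1, all at the transition state. Along the path, the transition state is central in both members.

What remains is where the step ends, with the closed ring set against the open chain. The reaction energy in electronic energy between the minima at the two ends of the path at ωB97M-V/def2-TZVP//B3LYP-D3(BJ)/def2-SVP in the gas phase for the methyl member, 26.8 kcal/mol, is lower than that for the hydrogen member, 28.1 kcal/mol.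

Two further barriers stand beside these. The calculation also yields a 38.9 kcal/mol barrier in electronic energy above the minimum at the reactant end of the path at B3LYP-D3(BJ)/def2-SVP in the gas phase for the hydrogen member. Next to it stands a 39.2 kcal/mol barrier in electronic energy above the minimum at the reactant end of the path at B3LYP-D3(BJ)/def2-SVP in the gas phase for the methyl member.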